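I start with what is drawn. `COC(=O)C[N+:1](=[CH2:4])[O-:9]` is a nitrone. N1 carries the positive charge and a methylene that leads on to the ester group. C4 is a bare methylene end, and O9 carries the negative charge. The ester group stands on neither reacting end, and it rides along unchanged. The second partner is `COC(=O)OC[C:5]#[CH:8]`, a terminal alkyne. C8 is the bare terminal carbon with its one hydrogen. C5 carries a methylene, and that methylene holds the carbonate through an oxygen.

So each partner has two different ends, and I can pair them in two ways. I commit to naming both. One pairing puts the substituted carbon at oxygen: `COC(=O)C[N+:1](=[CH2:4])[O-:9].COC(=O)OC[C:5]#[CH:8]>>COC(=O)C[N:1]1[CH2:4][CH:8]=[C:5](COC(=O)OC)[O:9]1`. Here C4-C8 and O9-C5 form. The other pairing puts the substituted carbon at carbon: `COC(=O)C[N+:1](=[CH2:4])[O-:9].COC(=O)OC[C:5]#[CH:8]>>COC(=O)C[N:1]1[CH2:4][C:5](COC(=O)OC)=[CH:8][O:9]1`. Here C4-C5 and O9-C8 form. I count the atoms of the new ring: O9, N1, C4 and the two alkyne carbons. That makes five, on either path. C4-N1 drops to a single bond on both paths, and the alkyne's triple bond becomes a double bond.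

The two products differ in one placement. In `COC(=O)C[N:1]1[CH2:4][CH:8]=[C:5](COC(=O)OC)[O:9]1` the side chain stands on the ring carbon bonded to O9, and the ring carbon bearing a hydrogen is bonded to C4. In `COC(=O)C[N:1]1[CH2:4][C:5](COC(=O)OC)=[CH:8][O:9]1` the side chain stands on the ring carbon bonded to C4, and the ring carbon bearing a hydrogen is bonded to O9.

Now a forecast made from the structures alone. The forecaster reasoned that the nitrone carbon would form its bond sooner and would sit closer in the transition state. It reasoned that the carbonate-bearing carbon would cost more at that end than at the oxygen end. The forecaster thought that the forming bond at oxygen would be longer and looser. The forecaster reasoned that the carbonate would pull only weakly through its methylene, and that this would limit the gap between the paths. The forecaster expected that the substituted carbon at oxygen path would have the lower barrier.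

Unless something else is named, an energy here is an electronic energy at ωB97M-V/def2-TZVP on geometries from B3LYP-D3(BJ)/def2-SVP in the gas phase and a barrier is counted from the separated molecules. On the ordering of the barriers, the blind forecast that the substituted carbon at oxygen path would have the lower barrier holds: the barrier in electronic energy above the separated molecules at ωB97M-V/def2-TZVP//B3LYP-D3(BJ)/def2-SVP in the gas phase on the substituted carbon at oxygen path, 5.4 kcal/mol, is lower than that on the substituted carbon at carbon path, 9.4 kcal/mol. The blind forecast of 2.5 kcal/mol for the gap by which the substituted carbon at oxygen path would lie below the other, both barriers taken in electronic energy above the separated molecules at ωB97M-V/def2-TZVP//B3LYP-D3(BJ)/def2-SVP in the gas phase, came out 1.5 kcal/mol too small, which counts as a hit.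

Now I walk each path to its saddle point. At each one the reacting atoms form a ring of five atoms. How far apart are the reacting ends there, and how far has each new bond come? By bond order is meant the Wiberg bond order in the IAO basis, at B3LYP-D3(BJ)/def2-SVP.

I take the pairing with the substituted carbon at oxygen. I find lengths of 2.16 Å for C4-C8 and 2.19 Å for O9-C5 at the transition state of the substituted carbon at oxygen path. In bond order, C4-C8 has made 35% of its change in bond order, and O9-C5 has made 25% of its change in bond order.

I turn to the other pairing. There I find lengths of 2.21 Å for C4-C5 and 2.13 Å for O9-C8 at the transition state of the substituted carbon at carbon path. On this path, the forecast that the nitrone carbon would sit closer and the forming bond at oxygen would be longer does not hold. In bond order, C4-C5 has made 32% of its change in bond order, and O9-C8 has made 28% of its change in bond order. At the transition state of the substituted carbon at carbon path, C4-C5 and O9-C8 are about equally far along.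

Where do these two saddle points stand along their paths? The transition state is early in both paths.

Both paths are now in hand, and I can set them against each other. The substituted carbon at oxygen path is favoured over the substituted carbon at carbon path, of the paths computed. In numbers, the barrier in electronic energy above the separated molecules at ωB97M-V/def2-TZVP//B3LYP-D3(BJ)/def2-SVP in the gas phase of the substituted carbon at oxygen path lies 4.0 kcal/mol below that of the substituted carbon at carbon path.

Each path also ends in its own ring, and I want those two energies side by side. The reaction energy in electronic energy between the separate, relaxed molecules of the two sides at ωB97M-V/def2-TZVP//B3LYP-D3(BJ)/def2-SVP in the gas phase on the substituted carbon at carbon path, -55.0 kcal/mol, is higher than that on the substituted carbon at oxygen path, -57.5 kcal/mol.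

One check remains, on the method that made the geometries. It has barriers of its own. The barrier in electronic energy above the separated molecules at B3LYP-D3(BJ)/def2-SVP in the gas phase on the substituted carbon at carbon path, 3.7 kcal/mol, is higher than that on the substituted carbon at oxygen path, -0.9 kcal/mol.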